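`C[SiH2:3][CH2:4]/[CH:7]=[CH:5]/c1cccc(C#N)c1`

Si3 in `C[SiH2:3][CH2:4]/[CH:7]=[CH:5]/c1cccc(C#N)c1` carries a methyl group and two hydrogens and is bonded to C4, a methylene end. C4 is joined to C7, and C7 is doubly bonded to C5, which bears a hydrogen and a benzene ring with a cyano group in the meta position. In `C[SiH2:3][C@H:5](c1cccc(C#N)c1)[CH:7]=[CH2:4]` Si3 is bonded to C5, the carbon that bears the ring, and C7 is doubly bonded to C4, which now stands at the terminus as a methylene end. Si3 keeps its methyl group and its two hydrogens, and the ring keeps its cyano group. C5 is drawn as a stereocentre on the right-hand side. Both sides hold the same atoms, so the two structures are isomers.

As drawn, from left to right, this step is a 1,3-silyl shift of an allylsilane. One bond forms, Si3-C5, and one breaks, Si3-C4. C4-C7 rises to a double bond, and C7-C5 drops to a single bond. The drawing shows the two ends and leaves the way between them open.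

Throughout, energies are given in electronic energy at B3LYP-D3(BJ)/def2-SVP in the gas phase, unless something else is named, and a barrier is counted from the minimum at the reactant end of the path. For the bonds, bond orders are Wiberg bond orders in the IAO basis. The atom to look at along the path is Si3, with its bonds to C4 and C5. In the calculation, at 24% of the stretch of the path in which the bonds change the electronic energy at B3LYP-D3(BJ)/def2-SVP in the gas phase is 34.3 kcal/mol above the minimum at the reactant end of the path, with Si3-C5 at 2.64 Å (bond order 0.06), Si3-C4 at 2.07 Å (0.62).

Do Si3-C4 and Si3-C5 change together, or one after the other? Along the path Si3-C4 changes before Si3-C5: Si3-C4 reaches half of its change at 36% of the stretch of the path in which the bonds change, and Si3-C5 reaches half of its change at 69% of that stretch.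

Where on the path does the transition state lie? The transition state comes at 55% of that stretch. Judged by how far the bond changes have come at the transition state, 53% on average (under 40% early, over 60% late), the transition state is central; the per cent of the stretch says where it lies on the way, which is another measure. Which of Si3-C4 and Si3-C5 has come further at that point? At the transition state, Si3-C5 is less advanced than Si3-C4.

How high does the saddle point stand above the reactant end? The calculation gives a barrier in electronic energy above the minimum at the reactant end of the path at B3LYP-D3(BJ)/def2-SVP in the gas phase that comes to 46.2 kcal/mol. Beside it stands a barrier in electronic energy above the minimum at the reactant end of the path at ωB97M-V/def2-TZVP//B3LYP-D3(BJ)/def2-SVP in the gas phase that comes to 45.6 kcal/mol. The path has a single stage.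

On the other side of the saddle point, the bonds to look at are again Si3-C5 and Si3-C4. At 99% of the stretch of the path in which the bonds change the electronic energy at B3LYP-D3(BJ)/def2-SVP in the gas phase is 25.0 kcal/mol above the minimum at the reactant end of the path, with Si3-C5 at 2.00 Å (bond order 0.75), Si3-C4 at 2.89 Å (0.04). The point at 99% of that stretch is not the path's end: its energy stands 19.5 kcal/mol above the minimum at the product end of the path. The step has a reaction energy in electronic energy between the minima at the two ends of the path at B3LYP-D3(BJ)/def2-SVP in the gas phase that comes to 5.5 kcal/mol.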